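Study notes on one step, for later use: `[CH2:7]([Br:5])CCC[N:4](C[C@H](O)[C@@H](n1c2ccccc2cc1)c1ccccc1)C(C)C>>[N+:4]1(C(C)C)([CH2:7]CCC1)C[C@@H]([C@H](c1ccccc1)n1c2ccccc2cc1)O.[Br-:5]`.

The forecaster reasoned at first sight that the lone pair of N4 should attack C7 from the back of the C7-Br5 bond and expel bromide. As drawn, the step is a displacement of bromide by an amine of the same chain, which closes a ring. The forecaster thought this five-membered ring would be the easiest ring to close on a four-carbon tether. It reasoned that N4, with three alkyl-type substituents, should attack readily. The forecaster judged C7 to be an unhindered methylene. The tether should bend N4, C7 and Br5 somewhat away from a straight line. The isopropyl group and the branched side chain should also get in the way as N4 becomes four-coordinate. The forecaster argued that charge must separate on going to the ion pair. In the gas phase that separation should raise the barrier. The hydroxyl group might fold toward the departing bromide and could lower the energy of the ion pair through a weak contact. The forecaster also thought the reactant might hold an internal contact from the hydroxyl group to N4, and that giving it up would raise the barrier a little. The forecaster concluded that the transition state should be late, with much of the charge transfer to bromine complete. C7-Br5 should then be stretched well beyond its normal length, and N4-C7 should remain longer than a finished bond.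

Now the calculation. A neural network potential named OrbMol v2 gave structures and energies. Barriers count from the minimum at the start of the path, in gas-phase electronic energy.

How high is the climb? The computation returns a barrier of 24.4 kcal/mol. The blind forecast of 21.0 kcal/mol for the barrier ended up 3.4 kcal/mol too low. The step also comes with a -3.0 kcal/mol reaction energy between the two end minima, the products lying together as an ion pair. The path was followed from a single initial conformer.

Next, the two changing bonds. The bond orders are of Wiberg's kind, from GFN2-xTB. The saddle point carries an N4-C7 bond order of 0.30 in the transition state, beside a C7-Br5 bond order of 0.57. These bond orders put the transition state earlier than the forecaster expected.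

Then the lengths, starting on the bromine side. The reactant has C7-Br5 at 1.95 Å at the reactant end of the path. The saddle point shows a C7-Br5 length of 2.47 Å at the saddle. The forecast of 2.58 Å for C7-Br5 proved 0.11 Å too long.

On the nitrogen side, the product has an N4-C7 length of 1.53 Å in the path's last minimum. The saddle point shows N4-C7 of length 2.09 Å in the transition state. The forecast of 2.07 Å for N4-C7 ended up 0.02 Å too short. The potential stands in for ωB97M-V with def2-TZVPD.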